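Read the two partners atom by atom. In `O=C1CC/[N+:6](=[CH:9]/C2CC2)[N-:8]1` the carbon C9 carries a cyclopropyl group and one hydrogen, and it is double-bonded to N6. N6 bears the formal positive charge and stands in a five-membered ring, where it is bonded to N8 and to a methylene carbon. N8 bears the formal negative charge, and its other neighbour in the ring is the carbonyl carbon. In `C[N:3]=[CH2:4]` the nitrogen N3 carries a methyl group, and C4 is a methylene end, double-bonded to N3.

The step as drawn runs `O=C1CC/[N+:6](=[CH:9]/C2CC2)[N-:8]1.C[N:3]=[CH2:4]>>C[N:3]1[N:8]2C(=O)CC[N:6]2[C@H:9](C2CC2)[CH2:4]1`. The step drawn here, read from left to right, is a 1,3-dipolar cycloaddition of an azomethine imine to an imine. This way round is one of two ways in which these two partners could add; calculation alone does not settle which way such partners take in an experiment.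

Two bonds form: C9-C4 joins the cyclopropyl-bearing carbon to the methylene end, and N8-N3 joins the two nitrogens. C9-N6 drops to a single bond, and C4-N3 drops to a single bond. The product as drawn has two five-membered rings that share a pair of nitrogens, and it carries no formal charges. In it, C9 is a stereocentre bonded to hydrogen, the cyclopropyl group, N6 and C4. The shape of the transition state is endo: the methyl group on N3 points to the side of N6, the middle atom of the dipole.

The drawing leaves the path itself open, so the atoms to watch are C9 and C4 on one side, N8 and N3 on the other. Here the level is B3LYP-D3(BJ)/def2-SVP in the gas phase, energies are told in electronic energy and a barrier is measured from the complex of the two partners, save where something else is named. By bond order is meant the Wiberg bond order in the IAO basis, by charge the IAO charge. For the pair C9-C4 and N8-N3, the point at 3% of the stretch of the path in which the bonds change has an electronic energy at B3LYP-D3(BJ)/def2-SVP in the gas phase of 10.9 kcal/mol above the complex of the two partners, with 2.53 Å for C9-C4 (bond order 0.07), 2.72 Å for N8-N3 (0.04).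

Where does the transition state lie? The transition state lies at 42% of the stretch of the path in which the bonds change.

How high does it stand? The calculation finds a barrier that comes to 26.9 kcal/mol in electronic energy above the complex of the two partners at B3LYP-D3(BJ)/def2-SVP in the gas phase. Beside it stands a barrier that comes to 30.3 kcal/mol in electronic energy above the complex of the two partners at ωB97M-V/def2-TZVP//B3LYP-D3(BJ)/def2-SVP in the gas phase.

How far have the bond changes come at that saddle point? Judged by how far the bond changes have come at the transition state, 43% on average (under 40% early, over 60% late), the transition state is central; the per cent of the stretch says where it lies on the way, which is another measure.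

Do C9-C4 and N8-N3 change together, or one after the other? Along the path N8-N3 lags behind C9-C4. C9-C4 reaches half of its change at 37% of the stretch of the path in which the bonds change, and N8-N3 reaches half of its change at 66% of that stretch. Along the path the bonds change in one stage.

For C9-C4 and N8-N3 once more, the point at 97% of the stretch of the path in which the bonds change has an electronic energy at B3LYP-D3(BJ)/def2-SVP in the gas phase of 11.4 kcal/mol above the complex of the two partners, with 1.54 Å for C9-C4 (bond order 0.96), 1.58 Å for N8-N3 (0.86). The point at 97% of that stretch is not the path's end: its energy stands 14.0 kcal/mol above the minimum at the product end of the path. The whole path has a reaction energy that comes to -2.6 kcal/mol in electronic energy between the minima at the two ends of the path at B3LYP-D3(BJ)/def2-SVP in the gas phase.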